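Groups at the reacting atoms of `C/[N+:2]([CH2-:1])=[CH:5]/C#N`: a cyano group and a hydrogen on C5, a methyl group on N2, two hydrogens on C1. In `CCO[C:7]#[CH:6]`, an ethoxy group sits on C7 and a hydrogen on C6. The whole step as drawn is `C/[N+:2]([CH2-:1])=[CH:5]/C#N.CCO[C:7]#[CH:6]>>CCO[C:7]1=[CH:6][CH2:1][N:2](C)[C@@H:5]1C#N`. As drawn, from left to right, this step is a 1,3-dipolar cycloaddition of an azomethine ylide to an alkyne.

Charges next, as drawn. N2 carries the formal positive charge and C1 the formal negative charge, and the molecule is neutral overall. N2 is joined to C1 by a single bond and to C5 by a double bond, giving a chain of three atoms, C1, N2 and C5, with the methyl group on the middle one. The alkyne has no formal charges: C7 and C6 share a triple bond, the ethoxy oxygen is bonded to C7, and C6 is the terminal carbon.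

Now the connections. The two ends of the chain meet the two alkyne carbons, and two bonds form. C5-C7 links the cyano-bearing carbon to the ethoxy-bearing carbon. C1-C6 links the methylene carbon to the terminal carbon. No bond breaks as drawn. C7-C6 is a triple bond in the alkyne and a double bond in the product, and N2-C5 goes from a double bond to a single bond.

New in `CCO[C:7]1=[CH:6][CH2:1][N:2](C)[C@@H:5]1C#N` is a ring of five atoms, C7, C6, C1, N2 and C5, with no formal charges left. C5 now bears its hydrogen and cyano group as a drawn stereocentre, N2 its methyl group, C1 two hydrogens, C6 one hydrogen, and C7 the ethoxy group.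

Barriers from the complex of the two partners, in electronic energy, in the gas phase, on geometries optimised at B3LYP-D3(BJ)/def2-SVP. From the separated molecules this step's barrier at B3LYP-D3(BJ)/def2-SVP reads 0.6 kcal/mol; they first bind to a complex 8.2 kcal/mol below them, and from that complex the barriers here are counted. The depth of the complex is no sharp number here: in a double-zeta basis close partners borrow each other's basis functions, and that lowers both the complex and the transition state by a few kcal/mol against the separated molecules. At B3LYP-D3(BJ)/def2-SVP this step's barrier is 8.8 kcal/mol, at B3LYP-D3(BJ)/def2-TZVP 9.7 kcal/mol: a move by +0.9 kcal/mol. Its class, 137 steps computed alike, has a median of +0.9 kcal/mol for that change, with eight of ten from +0.2 kcal/mol to +1.4 kcal/mol: this step lies inside that span. A next step of this class computed alike: its barrier at B3LYP-D3(BJ)/def2-SVP plus the class's median, give or take 0.7 kcal/mol, is what to expect at B3LYP-D3(BJ)/def2-TZVP: it held in eight of ten or more of these steps. On this step itself 8.8 kcal/mol with the median added gives 9.7 kcal/mol, 0.0 kcal/mol from the 9.7 kcal/mol at B3LYP-D3(BJ)/def2-TZVP: within that allowance; taken as it is, the barrier at B3LYP-D3(BJ)/def2-SVP misses that at B3LYP-D3(BJ)/def2-TZVP by 0.9 kcal/mol; this step is itself among the 137 steps counted.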